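`O=[C:4]=[C:5](Cl)Cl.CCC(=O)[C:1]#[C:9]CC`

The bonds you have to make are C5-C1 and C4-C9, and you can read them off the reaction as drawn: `O=[C:4]=[C:5](Cl)Cl.CCC(=O)[C:1]#[C:9]CC>>CCC(=O)[C:1]1=[C:9](CC)[C:4](=O)[C:5]1(Cl)Cl`. What about bonds to break? Nothing comes apart outright here. C5-C4 is a double bond on the left and drops to a single bond on the right, and C9-C1 is drawn triple on the left and double on the right. Now look at what each atom carries. C5 bears the two chlorines, C4 bears the oxygen, C1 bears a carbonyl group with an ethyl chain on it, and C9 bears an ethyl group. Close both new bonds and the product has a four-membered ring. As drawn, from left to right, this step is a [2+2] cycloaddition of a ketene with an alkyne to a cyclobutenone.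

Where was the saddle point found? It was optimised, along with the minima on both sides, at B3LYP-D3(BJ)/def2-SVP, and every other level you will meet today is a single point on those structures. That leaves two open questions. How high is the barrier at the geometry's own level, and how far does that number differ at the other levels? The level is B3LYP-D3(BJ)/def2-SVP in the gas phase, the energies are given in electronic energy and a barrier is counted from the separated molecules, unless something else is named. For the climb out of the two molecules, the calculation gives an 8.7 kcal/mol barrier above the separated molecules, in electronic energy at B3LYP-D3(BJ)/def2-SVP in the gas phase. The two ends of the step stand apart by a -60.7 kcal/mol reaction energy between the separate, relaxed molecules of the two sides, in electronic energy at B3LYP-D3(BJ)/def2-SVP in the gas phase.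

So what happens when you keep the structures and change the level? Take B3LYP/def2-SVP next. For the saddle point you now read an 18.8 kcal/mol barrier above the separated molecules, in electronic energy at B3LYP/def2-SVP//B3LYP-D3(BJ)/def2-SVP in the gas phase. The two ends of the step come with a -51.6 kcal/mol reaction energy between the separate, relaxed molecules of the two sides, in electronic energy at B3LYP/def2-SVP//B3LYP-D3(BJ)/def2-SVP in the gas phase. How large is the shift? From B3LYP-D3(BJ)/def2-SVP to B3LYP/def2-SVP//B3LYP-D3(BJ)/def2-SVP the barrier, counted from the separated molecules, rises by 10.1 kcal/mol; both barriers are in electronic energy in the gas phase.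

Two levels remain, and you can take them one after the other. With ωB97X-D/def2-TZVP, the saddle point comes out with a 15.7 kcal/mol barrier above the separated molecules, in electronic energy at ωB97X-D/def2-TZVP//B3LYP-D3(BJ)/def2-SVP in the gas phase. The ends of the step stand at a -56.6 kcal/mol reaction energy between the separate, relaxed molecules of the two sides, in electronic energy at ωB97X-D/def2-TZVP//B3LYP-D3(BJ)/def2-SVP in the gas phase. And the shift this time? From B3LYP-D3(BJ)/def2-SVP to ωB97X-D/def2-TZVP//B3LYP-D3(BJ)/def2-SVP the barrier, counted from the separated molecules, rises by 7.0 kcal/mol; both barriers are in electronic energy in the gas phase.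

Last, with ωB97M-V/def2-TZVP, again on the same structures, you find a 15.1 kcal/mol barrier above the separated molecules, in electronic energy at ωB97M-V/def2-TZVP//B3LYP-D3(BJ)/def2-SVP in the gas phase. For the ends of the step, the single points yield a -57.2 kcal/mol reaction energy between the separate, relaxed molecules of the two sides, in electronic energy at ωB97M-V/def2-TZVP//B3LYP-D3(BJ)/def2-SVP in the gas phase. What is the shift here? From B3LYP-D3(BJ)/def2-SVP to ωB97M-V/def2-TZVP//B3LYP-D3(BJ)/def2-SVP the barrier, counted from the separated molecules, rises by 6.4 kcal/mol; both barriers are in electronic energy in the gas phase.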